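One neutral open-chain molecule rearranges here, and the groups around its carbon-carbon double bond are what to read off the drawing: `[H]/N=C(N)/[C:7](C)=[C:5](\[NH2:2])[CH3:8]>>[H]/N=C(\N)[C:7](C)([C-:5]=[NH2+:2])[CH3:8]`. Its class: steps of two public data sets, computed anew, in which bonds between the same elements form, break and change their order in the same pattern.

The double bond joins C7 and C5. C5 carries the amino group on N2 and the methyl group C8. C7 carries another methyl group and the central carbon of an amidine group, whose two nitrogens are an imine nitrogen with one hydrogen and a further amino group. Neither C5 nor C7 bears a hydrogen, so the double bond has four substituents, none of them a hydrogen. The atoms of the amidine group carry no labels, and none of its bonds is among those that change.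

Both sides of the arrow hold the same atoms, so this is a rearrangement of one molecule, with no partner and nothing lost. The methyl group C8 changes the carbon it is attached to: C8-C5 breaks and C8-C7 forms in the same step, and C8 keeps its three hydrogens. Two further bonds change order: C7-C5 drops to a single bond and C5-N2 rises to a double bond. At the saddle point C5, C7 and C8 form a three-membered ring, and the bond C5-N2 lies outside that ring.

In the product C7 bears four carbon groups: its two methyl groups, the amidine carbon and C5. C5 has two neighbours, C7 and N2, and is drawn with a formal negative charge, while N2 keeps its two hydrogens and is drawn with a formal positive charge.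

The geometries come from B3LYP-D3(BJ)/def2-SVP; the barriers, electronic energies in the gas phase, count from the minimum at the reactant end of the path. Between B3LYP/def2-SVP and B3LYP-D3(BJ)/def2-SVP this step's barrier moves by -0.4 kcal/mol: from 85.7 kcal/mol to 85.3 kcal/mol. The class's own record, 116 steps computed alike: a median move of -0.1 kcal/mol, eight of ten from -0.6 kcal/mol to +0.3 kcal/mol: this step lies inside that span. The class's median move, -0.1 kcal/mol, is small: what counts on a next step of this class computed alike is the allowance: the barrier at B3LYP/def2-SVP with the median added came within 0.5 kcal/mol of the barrier at B3LYP-D3(BJ)/def2-SVP in eight of ten or more of these steps. This step's own sum, 85.6 kcal/mol, misses its barrier at B3LYP-D3(BJ)/def2-SVP by 0.3 kcal/mol: within the allowance; taken as it is, the barrier at B3LYP/def2-SVP misses that at B3LYP-D3(BJ)/def2-SVP by 0.4 kcal/mol; this step is one of the 116 steps counted.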